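Notes to self, one step, read forward from the structures: `C/[N:2]=[CH:5]/[CH:8]=[CH:1]\[O:9][C:3](=O)N1CCCC1>>C[N:2](/[CH:5]=[CH:8]\[CH:1]=[O:9])[C:3](=O)N1CCCC1`.

The forecaster thought at once that the imine nitrogen N2 could reach the carbonyl carbon C3 through a cyclic arrangement. The step drawn here, read from left to right, is a 1,5-shift of an acyl group from oxygen to nitrogen.

Reading the drawing: C3 sits on O9 at one end of the chain, and it also carries the carbonyl oxygen and the pyrrolidine nitrogen. N2 sits at the other end with its methyl group, double-bonded to C5. Between them run C5, C8 and C1, with C8 double-bonded to C1. In the product N2 holds the methyl group, C5 and C3, and O9 is the oxygen of an aldehyde on C1. So N2-C3 forms and O9-C3 breaks. C5-C8 and C1-O9 each rise to a double bond, and N2-C5 and C8-C1 each drop to a single bond. The pyrrolidine ring and the carbonyl oxygen on C3 look the same on both sides.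

Next question: how high is the barrier? The forecaster judged the imine nitrogen to be a moderate nucleophile. It reasoned that the pyrrolidine nitrogen would donate strongly into the carbonyl and make C3 a weak electrophile. Both points should push the barrier up. The forecaster argued that the other side of the balance lay in the leaving oxygen, which should end up as the carbonyl oxygen of a conjugated enal. It reasoned that the ring size was ideal for the shift. It thought the product should enjoy strong push-pull stabilisation as an aminovinyl aldehyde. The forecaster concluded that the barrier would not be low.

For the saddle point the forecaster pictured a tetrahedral-like C3 with both partial bonds long. It reasoned that N2-C3 should be a little longer than O9-C3. It judged the whole geometry to be central.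

From here on everything comes from the calculation. The level is PBE0-D3(BJ)/def2-SVP//B3LYP-D3(BJ)/def2-SVP in the gas phase and the energies are given in electronic energy, unless something else is named; a barrier is counted from the reactant at its lowest located minimum. The transition state carries a single imaginary frequency of 384i cm-1. How high is it? The climb comes out as an 18.6 kcal/mol barrier in electronic energy above the reactant at its lowest located minimum at PBE0-D3(BJ)/def2-SVP//B3LYP-D3(BJ)/def2-SVP in the gas phase. The blind forecast of 29.0 kcal/mol for the barrier in electronic energy above the reactant at its lowest located minimum at PBE0-D3(BJ)/def2-SVP//B3LYP-D3(BJ)/def2-SVP in the gas phase came out 10.4 kcal/mol too high. The overall balance of the step is a -4.2 kcal/mol reaction energy in electronic energy between the separate, relaxed molecules of the two sides at PBE0-D3(BJ)/def2-SVP//B3LYP-D3(BJ)/def2-SVP in the gas phase.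

Geometry next, bond by bond. How far has the nitrogen come? The path closes on N2-C3 measuring 1.46 Å at the product end of the path, and the saddle point has N2-C3 measuring 1.81 Å at the transition state. The forecast of 1.92 Å for N2-C3 came out 0.11 Å too long, which counts as a hit.

What about the leaving oxygen? The path starts from O9-C3 measuring 1.40 Å at the reactant end of the path, and the saddle point has O9-C3 measuring 1.61 Å at the transition state. The forecast of 1.85 Å for O9-C3 came out 0.24 Å too long.

What does the motion over the saddle look like? In that motion, N2-C3 makes up 65% of the stretching of the two forming and breaking bonds in the imaginary mode, and O9-C3 makes up 35% of the stretching of the two forming and breaking bonds in the imaginary mode. Along the path the bonds change in one stage.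

The charges are IAO charges and the bond orders are of Wiberg's kind, in the IAO basis, at B3LYP-D3(BJ)/def2-SVP. Now the three atoms at the reacting centre, each at both points. The nitrogen carries -0.28 e on N2 at the reactant end of the path and then -0.18 e on N2 at the transition state. The oxygen carries -0.33 e on O9 at the reactant end of the path and then -0.36 e on O9 at the transition state. The carbon between them carries 0.57 e on C3 at the reactant end of the path and then 0.56 e on C3 at the transition state.

Along the chain the saddle point has C5-C8 with a bond order of 1.24 and C1-O9 with a bond order of 1.29. The other two chain bonds come as N2-C5 with a bond order of 1.63 and C8-C1 with a bond order of 1.53. The two bonds at the moving carbon stand as N2-C3 with a bond order of 0.47 and O9-C3 with a bond order of 0.60.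

How far has each of those two come? N2-C3 has made 52% of its change in bond order, and O9-C3 has made 35% of its change in bond order. The two forming and breaking bonds have made 43% of their change in bond order on average. On the overall look of the saddle point, the blind forecast that the transition state would be central holds: the transition state is central.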